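The groups at the reacting atoms can be read directly off the drawn reaction, `C[N-:8][N+:6]#[C:1]c1ccccc1.CO[C:9]#[C:3]C>>CO[c:9]1[n:8](C)[n:6][c:1](-c2ccccc2)[c:3]1C`. In the left-hand molecule, N8 carries a methyl group and a formal negative charge, N6 carries a formal positive charge, and C1 carries a phenyl group. In the other molecule, an alkyne, C9 carries a methoxy group and C3 a methyl group. As drawn, from left to right, this step is a 1,3-dipolar cycloaddition of a nitrile imine to an alkyne. Two bonds form, C1-C3 and N8-C9. The drawn product holds a five-membered ring.

The forecaster reasoned that a nitrile imine was a reactive dipole and an electron-rich alkyne a good partner for it. It expected a barrier somewhat below that of an unactivated alkyne. The forecaster reasoned that two pi bonds would be traded for two sigma bonds. It expected the product ring to dissipate the charge separation of the dipole. The forecaster concluded that the step would be strongly exothermic.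

How high is the climb to the saddle point? As a convention for what comes next, unless something else is named, barriers are counted from the complex of the two partners and given in electronic energy, in the gas phase, at ωB97M-V/def2-TZVP//B3LYP-D3(BJ)/def2-SVP. The climb comes out as a 13.6 kcal/mol barrier at ωB97M-V/def2-TZVP//B3LYP-D3(BJ)/def2-SVP in the gas phase, in electronic energy, above the complex of the two partners. The blind forecast of 14.0 kcal/mol for the barrier in electronic energy above the complex of the two partners at ωB97M-V/def2-TZVP//B3LYP-D3(BJ)/def2-SVP in the gas phase proved 0.4 kcal/mol too high, which counts as a hit.

That figure is a bare electronic value, and other kinds of energy can be quoted for the same saddle point. Zero-point energy comes in with a 13.7 kcal/mol barrier at ωB97M-V/def2-TZVP//B3LYP-D3(BJ)/def2-SVP in the gas phase, in electronic energy with zero-point energy, above the complex of the two partners. The barrier, counted from the complex of the two partners, moves by 0.1 kcal/mol when electronic energy with zero-point energy takes the place of electronic energy at B3LYP-D3(BJ)/def2-SVP in the gas phase: the two values count as about the same. Next comes a 12.6 kcal/mol barrier at ωB97M-V/def2-TZVP//B3LYP-D3(BJ)/def2-SVP in the gas phase, in enthalpy, above the complex of the two partners.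

The free energy of activation is the difference in Gibbs free energy between the saddle point and the starting point, the quantity that enters the rate of a step. For this step the calculation has a 17.0 kcal/mol barrier at ωB97M-V/def2-TZVP//B3LYP-D3(BJ)/def2-SVP in the gas phase, in free energy (harmonic, 1 atm), above the complex of the two partners. The barrier, counted from the complex of the two partners, rises by 3.4 kcal/mol when free energy (harmonic, 1 atm) takes the place of electronic energy at B3LYP-D3(BJ)/def2-SVP in the gas phase. The treatment of the low modes brings a 15.4 kcal/mol barrier at ωB97M-V/def2-TZVP//B3LYP-D3(BJ)/def2-SVP in the gas phase, in free energy (low modes after Grimme, 1 atm), above the complex of the two partners. The barrier, counted from the complex of the two partners, rises by 1.8 kcal/mol when free energy (low modes after Grimme, 1 atm) takes the place of electronic energy at B3LYP-D3(BJ)/def2-SVP in the gas phase. The other standard state gives a 17.0 kcal/mol barrier at ωB97M-V/def2-TZVP//B3LYP-D3(BJ)/def2-SVP in the gas phase, in free energy (harmonic, 1 M), above the complex of the two partners and a 15.4 kcal/mol barrier at ωB97M-V/def2-TZVP//B3LYP-D3(BJ)/def2-SVP in the gas phase, in free energy (low modes after Grimme, 1 M), above the complex of the two partners.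

The same geometries can also be scored by other methods. Keeping the structures of the saddle point and of the minima on both sides as B3LYP-D3(BJ)/def2-SVP gave them, the barrier in electronic energy above the complex of the two partners in the gas phase is 12.0 kcal/mol at B3LYP-D3(BJ)/def2-SVP, 10.8 kcal/mol at B3LYP-D3(BJ)/6-31G(d), 13.7 kcal/mol at M06-2X/6-31G(d) and 13.6 kcal/mol at ωB97M-V/def2-TZVP. Two of these figures can be set against the method of the geometries. Set against B3LYP-D3(BJ)/def2-SVP, B3LYP-D3(BJ)/6-31G(d)//B3LYP-D3(BJ)/def2-SVP lowers the barrier, counted from the complex of the two partners, by 1.2 kcal/mol; both barriers are in electronic energy in the gas phase. Set against B3LYP-D3(BJ)/def2-SVP, M06-2X/6-31G(d)//B3LYP-D3(BJ)/def2-SVP raises the barrier, counted from the complex of the two partners, by 1.7 kcal/mol; both barriers are in electronic energy in the gas phase.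

Four continuum treatments come last. Going from the gas phase to a conductor-like polarizable continuum model of acetonitrile at B3LYP-D3(BJ)/def2-SVP, in electronic energy, moves the barrier, counted from the complex of the two partners, by 0.6 kcal/mol: the two values count as about the same. Going from the gas phase to the SMD (solvation model based on density) continuum model of acetonitrile at B3LYP-D3(BJ)/def2-SVP, in electronic energy, moves the barrier, counted from the complex of the two partners, by 0.9 kcal/mol: the two values count as about the same. Going from the gas phase to a conductor-like polarizable continuum model of toluene at B3LYP-D3(BJ)/def2-SVP, in electronic energy, moves the barrier, counted from the complex of the two partners, by 0.4 kcal/mol: the two values count as about the same. Going from the gas phase to the SMD (solvation model based on density) continuum model of toluene at B3LYP-D3(BJ)/def2-SVP, in electronic energy, moves the barrier, counted from the complex of the two partners, by 0.6 kcal/mol: the two values count as about the same.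

The path ends at a -113.6 kcal/mol reaction energy at ωB97M-V/def2-TZVP//B3LYP-D3(BJ)/def2-SVP in the gas phase, in electronic energy, between the minima at the two ends of the path. Beside it stands a -108.1 kcal/mol reaction energy at B3LYP-D3(BJ)/def2-SVP in the gas phase, in electronic energy, between the minima at the two ends of the path. The blind forecast of -75.0 kcal/mol for the reaction energy in electronic energy between the minima at the two ends of the path at ωB97M-V/def2-TZVP//B3LYP-D3(BJ)/def2-SVP in the gas phase proved 38.6 kcal/mol too high.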